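Start with what the drawing settles: `COC(OC)/[CH:5]=[CH:7]/[CH2:6][O:8][C:2](C(F)(F)F)=[NH:9]>>COC(OC)[C@H:5]([CH:7]=[CH2:6])[NH:9][C:2](C(F)(F)F)=[O:8]`. C5 belongs to the carbon-carbon double bond, and its neighbour outside that bond is a carbon with two methoxy groups. C7 is the other carbon of the double bond. C6 is a methylene carbon between C7 and O8. O8 links C6 to C2, and C2 carries the trifluoromethyl group and a double bond to N9, which bears one hydrogen. N9 and C5 thus stand at the two ends of a chain of six atoms: N9, C2, O8, C6, C7, C5.

Comparing the two sides settles the bonds. N9-C5 forms and O8-C6 breaks. In the same step C2-O8 rises to a double bond, N9-C2 drops to a single bond, C6-C7 rises to a double bond and C7-C5 drops to a single bond. In the product, C5 carries N9, a vinyl group and the carbon with the two methoxy groups, and the trifluoromethyl group still stands on C2. At the transition state the reacting atoms form a ring of six atoms, chair in shape. The step drawn here, read from left to right, is a [3,3]-sigmatropic rearrangement of an allylic imidate to an amide (the Overman type).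

A sceptic wants several things pinned down before accepting any figure for this step. How high is the saddle point? Which kind of energy is meant, and counted from which minimum? What level and what medium stand behind the figure? Unless the sentence names something else, read every energy as electronic energy at ωB97M-V/def2-TZVP on geometries from B3LYP-D3(BJ)/def2-SVP in the gas phase and every barrier as measured from the reactant at its lowest located minimum. The calculation finds a 34.8 kcal/mol barrier at ωB97M-V/def2-TZVP//B3LYP-D3(BJ)/def2-SVP in the gas phase, in electronic energy, above the reactant at its lowest located minimum.

What happens to that figure when the method changes on fixed structures? Keeping the structures of the saddle point and of the minima on both sides as B3LYP-D3(BJ)/def2-SVP gave them, the barrier in electronic energy above the reactant at its lowest located minimum in the gas phase is 28.8 kcal/mol at B3LYP-D3(BJ)/def2-SVP, 33.0 kcal/mol at PBE0-D3(BJ)/def2-TZVP, 34.4 kcal/mol at ωB97X-D/6-311+G(d,p) and 34.8 kcal/mol at ωB97M-V/def2-TZVP. How large is each shift against the level that supplied the geometries? In electronic energy in the gas phase, the change from B3LYP-D3(BJ)/def2-SVP to PBE0-D3(BJ)/def2-TZVP//B3LYP-D3(BJ)/def2-SVP raises the barrier, counted from the reactant at its lowest located minimum, by 4.2 kcal/mol. Likewise, in electronic energy in the gas phase, the change from B3LYP-D3(BJ)/def2-SVP to ωB97X-D/6-311+G(d,p)//B3LYP-D3(BJ)/def2-SVP raises the barrier, counted from the reactant at its lowest located minimum, by 5.6 kcal/mol.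

A further question remains: what does a continuum medium do to the barrier at that same level? At B3LYP-D3(BJ)/def2-SVP, in electronic energy, a conductor-like polarizable continuum model of toluene in place of the gas phase moves the barrier, counted from the reactant at its lowest located minimum, by 0.5 kcal/mol: the two values count as about the same. The second model of toluene needs its own check: at B3LYP-D3(BJ)/def2-SVP, in electronic energy, the SMD (solvation model based on density) continuum model of toluene in place of the gas phase moves the barrier, counted from the reactant at its lowest located minimum, by 0.6 kcal/mol: the two values count as about the same. Acetonitrile is the remaining medium: at B3LYP-D3(BJ)/def2-SVP, in electronic energy, the SMD (solvation model based on density) continuum model of acetonitrile in place of the gas phase lowers the barrier, counted from the reactant at its lowest located minimum, by 1.2 kcal/mol.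

One thing is still open: where does the step lead? The step has a reaction energy of -17.8 kcal/mol at B3LYP-D3(BJ)/def2-SVP in the gas phase, in electronic energy, between the minima at the two ends of the path. The path shows a reaction energy of -14.4 kcal/mol at ωB97M-V/def2-TZVP//B3LYP-D3(BJ)/def2-SVP in the gas phase, in electronic energy, between the minima at the two ends of the path.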